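We begin at the reactant end of the path, with two separate molecules on the board and every bond still as drawn. The step we want to follow is `C[N+:4](=[CH2:6])[N-:2]C(=O)C(F)(F)F.C[C:1]#[C:3]C(F)(F)F>>C[N:4]1[CH2:6][C:3](C(F)(F)F)=[C:1](C)[N:2]1C(=O)C(F)(F)F`. The step drawn here, read from left to right, is a 1,3-dipolar cycloaddition of an azomethine imine to an alkyne.

Let us read the left side slowly. In the azomethine imine, N4 carries a methyl group and a formal positive charge, and it is double-bonded to the methylene carbon C6. Its other neighbour is N2, which carries a formal negative charge and a trifluoroacetyl group. In the alkyne, C1 and C3 share the triple bond; C1 bears a methyl group and C3 bears a trifluoromethyl group.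

Now the right side. Two bonds form: C6-C3 and N2-C1. The drawn product holds a five-membered ring. Going round it, we meet N4, C6, C3, C1 and N2. C6-N4 drops to a single bond. C3-C1, drawn triple on the left, is drawn double on the right. N2 keeps its trifluoroacetyl group and N4 keeps its methyl group, and neither nitrogen carries a formal charge on the right.

For the numbers to come, we fix our terms. Unless something else is named, barriers are counted from the complex of the two partners and given in electronic energy, in the gas phase, at B3LYP-D3(BJ)/def2-SVP. Bond orders are Wiberg bond orders in the IAO basis.

We put our attention on C6 and C3, and on N2 and C1, the atoms that have to meet. At 1% of the stretch of the path in which the bonds change, the electronic energy at B3LYP-D3(BJ)/def2-SVP in the gas phase is 4.4 kcal/mol above the complex of the two partners, with C6-C3 at 2.71 Å (bond order 0.06), N2-C1 at 2.65 Å (0.06).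

How high is the pass on this path? The calculation finds a 7.7 kcal/mol barrier above the complex of the two partners, in electronic energy at B3LYP-D3(BJ)/def2-SVP in the gas phase. Right beside it stands a 9.5 kcal/mol barrier above the complex of the two partners, in electronic energy at ωB97M-V/def2-TZVP//B3LYP-D3(BJ)/def2-SVP in the gas phase.

Where on the path does the transition state lie? 31% of the stretch of the path in which the bonds change lies before the transition state.

And how far have C6-C3 and N2-C1 come at that transition state? Early or late is judged here by the bond orders: on average the two forming bonds have come 21% of their way at the transition state (early under 40%, late over 60%), which makes it early; the place on the way, in per cent of the stretch, is a second measure. Along the path the bonds change in one stage.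

We go over to the other side of the transition state and look again at C6 and C3, and at N2 and C1. At 97% of the stretch of the path in which the bonds change, the electronic energy at B3LYP-D3(BJ)/def2-SVP in the gas phase is 42.4 kcal/mol below the complex of the two partners, with C6-C3 at 1.54 Å (bond order 0.96), N2-C1 at 1.52 Å (0.95). The path goes on beyond the point at 97% of that stretch: the energy there is still 20.6 kcal/mol above the minimum at the product end of the path. The whole step has a reaction energy that comes to -63.0 kcal/mol between the minima at the two ends of the path, in electronic energy at B3LYP-D3(BJ)/def2-SVP in the gas phase.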